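`C/[N:7]=[C:8](\C)[O:9][C:4](=O)C1CCC1`

A methyl group sits on N7, another methyl group sits on C8, and a cyclobutyl group sits on the carbonyl carbon C4 in the reactant `C/[N:7]=[C:8](\C)[O:9][C:4](=O)C1CCC1`. This molecule is an isoimide: N7 is double-bonded to C8, and O9 bridges C8 and C4. The product is `C[N:7]([C:8](C)=[O:9])[C:4](=O)C1CCC1`, an imide, and the two molecules are isomers.

The step drawn here, read from left to right, is a Mumm rearrangement.

Which bond is new on the product side? N7-C4 forms, so N7 carries three carbon substituents in the product: its methyl group, C8 and C4.

Which bond is gone? O9-C4 breaks, and O9 is left bonded to C8 alone, as a carbonyl oxygen.

What changes between C8 and its two heteroatoms? C8-O9 rises to a double bond, and C8-N7 drops to a single bond.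

How are the old and the new partner of C4 related? O9 and N7 are both bonded to C8, so C4 exchanges one partner for another on the same carbon.

What flanks N7 on the product side? Two carbonyl groups do: the acetyl group, with C8 and O9, and the cyclobutanecarbonyl group, with C4.

The level is B3LYP-D3(BJ)/def2-SVP in the gas phase, for geometries and harmonic frequencies too; throughout this class one molecule becomes another; both reaction energies are differences between the reactant and the product, each at its lowest located minimum, product side less reactant side.

A correction of +1.2 kcal/mol leads from this step's reaction energy of -19.5 kcal/mol in electronic energy to -18.3 kcal/mol with zero-point energy.

With the count of molecules unchanged no vibration is won from free motion or lost to it; each vibration holds zero-point energy even at absolute zero, and the correction comes from how stiff the vibrations are on either side.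

Across all classes, over 14,077 computed steps in which one molecule becomes another (none larger than 26 non-hydrogen atoms), the middle one of the corrections is 0.0 kcal/mol; four in five stay between -0.9 kcal/mol and +1.8 kcal/mol; without a class to go by, the estimate is the electronic reaction energy itself, give or take 1.8 kcal/mol.

Within the class, over 147 counted steps, the correction has its median at +0.9 kcal/mol; +0.4 kcal/mol to +1.1 kcal/mol holds four of five; this step's own correction lies over that range.

Knowing the class sharpens the estimate: add 0.9 kcal/mol to the electronic reaction energy of a further step to reach the one with zero-point energy, margin 0.5 kcal/mol (how far that range reaches from its median); the margins told here describe the correction's spread, not the reaction energy's accuracy.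

Here the rule by the count of molecules leaves -19.5 kcal/mol as it stands, and the calculation gives -18.3 kcal/mol: a gap of 1.2 kcal/mol, inside that rule's margin of 1.8 kcal/mol.

With the class's median instead, -19.5 kcal/mol plus 0.9 kcal/mol makes -18.6 kcal/mol, 0.3 kcal/mol away from the computed -18.3 kcal/mol, inside the class's margin of 0.5 kcal/mol; of the two the class's rule lands nearer; since the class's margin is the longer side of the class's range, a step beyond the end nearer the median can still lie inside that margin.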